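Which groups sit on the reacting atoms of `C[C@@]1([C@H](c2ccccc2)/[CH:8]=[C:5](/C=C/c2ccccc2)[O:1][CH2:2][CH:3]=[CH2:6])N=C(c2ccccc2)OC1=O>>C[C@@]1([C@H](c2ccccc2)[C@@H:8]([CH2:6][CH:3]=[CH2:2])[C:5](/C=C/c2ccccc2)=[O:1])N=C(c2ccccc2)OC1=O`? C5 carries a styryl group and O1, and it is double-bonded to C8. C8 bears one hydrogen and a benzylic carbon; that carbon carries a phenyl ring and is joined to a ring carbon with a methyl group. O1 carries the allyl chain of C2, C3 and C6, with C6 as its methylene end. What must change between the two drawings? C6-C8 forms and C2-O1 breaks. C5-C8 drops to a single bond and O1-C5 rises to a double bond. C3-C2 rises to a double bond and C6-C3 drops to a single bond. Read left to right, it is a Claisen rearrangement of an allyl enol ether. A neural network potential, OrbMol v2, did the calculation.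

What could be said of the barrier from the structures alone? The forecaster reasoned from the barrier of the unsubstituted parent. It expected the styryl group on C5 to stabilise the developing oxa-allyl fragment by conjugation. That should lower the barrier. The forecaster thought the substituent on C8 would hinder the approach of C6. It concluded that the barrier would sit somewhat under the parent's. For the geometry, the forecaster expected the stabilised fragment and the hindrance at C8 to loosen both C2-O1 and C6-C8 beyond the parent's lengths.

What does the saddle point look like? The optimised structure has 2.25 Å for C6-C8 and 1.91 Å for C2-O1 at the transition state. The forecast of 2.35 Å for C6-C8 was 0.10 Å too long, which counts as a hit. On the carbon-oxygen bond, the forecast of 2.00 Å for C2-O1 was 0.09 Å too long, which counts as a hit. What are these distances to be set against? The reactant has a C2-O1 distance of 1.44 Å at the reactant end of the path, and the product has a C6-C8 distance of 1.55 Å at the product end of the path.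

A distance tells how far apart two atoms lie, so how much bond is there? The Wiberg bond orders come from GFN2-xTB. For the bond that forms and the bond that breaks, the calculation finds a C6-C8 bond order of 0.33 at the transition state and a C2-O1 bond order of 0.45. And the four bonds drawn with a change of order? On the enol side, the structure has a C5-C8 bond order of 1.39 and an O1-C5 bond order of 1.35. On the allyl side, it has a C3-C2 bond order of 1.38 and a C6-C3 bond order of 1.54.

Only now: how high is the barrier? Read electronic energy, gas phase, counted from the minimum at the reactant end of the path, save where noted. The step has a barrier that comes to 27.9 kcal/mol. Only one starting conformer was followed. The blind forecast of 25.0 kcal/mol for the barrier was 2.9 kcal/mol too low. What is the balance of the whole step? It shows a reaction energy that comes to -18.5 kcal/mol between the minima at the two ends of the path. The energy of the saddle point was lowered by three tenths of a kcal/mol, a correction fitted to DFT for this class. The potential was fitted to ωB97M-V/def2-TZVPD.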